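Question: which bonds are made and which change their order in the step `CC(=O)[CH:1]=[N+:4]=[N-:5].C[C:9]#[CH:2]>>CC(=O)[C@@H:1]1[N:4]=[N:5][CH:2]=[C:9]1C`?

The step drawn here, read from left to right, is a 1,3-dipolar cycloaddition of a diazo compound to an alkyne.

Two new bonds have to be made: C1-C9 and N5-C2. C1-N4, a double bond in the diazo compound `CC(=O)[CH:1]=[N+:4]=[N-:5]`, drops to a single bond. C9-C2, the triple bond of the alkyne `[CH:2]#[C:9]C`, becomes a double bond. In the diazo compound, C1 carries one hydrogen and an acetyl group. N4 is the central nitrogen with the formal positive charge, and N5 is the terminal nitrogen with the formal negative charge. The alkyne is propyne: C2 is its terminal carbon and bears one hydrogen, while C9 bears a methyl group. The product `CC(=O)[C@@H:1]1[N:4]=[N:5][CH:2]=[C:9]1C` is a neutral five-membered ring of C1, N4, N5, C2 and C9, in which C1 is a stereocentre.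

As its zero a barrier has the separated molecules; the structures are the gas-phase ones throughout, and a solvent model is laid on them in single-point calculations; all barriers rest on electronic energies from B3LYP-D3(BJ)/def2-SVP.

For this step the calculation gives a barrier of 15.7 kcal/mol in the gas phase and of 17.6 kcal/mol in a conductor-like polarizable continuum model of toluene; that makes a shift of +1.9 kcal/mol.

Looking at all 739 counted steps of this class, the median shift of the barrier is +1.0 kcal/mol; eight of ten lie between +0.1 kcal/mol and +1.7 kcal/mol; this step is one of the counted; it lies above that span.

As for a further step of this class, the estimate of the barrier in the conductor-like model of toluene is the value in the gas phase plus 1.0 kcal/mol, in most cases within 0.9 kcal/mol (so far does the span reach from its median); the margin is as wide as the shift scatters in the class and says nothing of a model's accuracy; with 0.9 kcal/mol of margin on 1.0 kcal/mol, eight cases of ten share the sign of the shift, while its size runs from +0.1 kcal/mol to +1.7 kcal/mol: which way is settled, how far is not.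

This step's barrier by the rule is 15.7 kcal/mol plus 1.0 kcal/mol, which is 16.7 kcal/mol, while the conductor-like model of toluene gives 17.6 kcal/mol; the gap, 0.9 kcal/mol, lies inside the margin; without the 1.0 kcal/mol of the rule the gap is 1.9 kcal/mol; a step past the span's end nearer the median may still be inside the margin, which goes by the longer side.

How often such an estimate holds was counted on some computed cases of the class; for further cases it may hold less often.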